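A: In `O=[C:7]1[CH2:8][C:9](c2ccccc2)=[C:5](C(F)(F)F)[CH2:2][O:4]1>>O=[C:7]=[O:4].FC(F)(F)[C:5]([C:9](c1ccccc1)=[CH2:8])=[CH2:2]`, a phenyl group sits on C9 and a trifluoromethyl group on C5 of the ring on the left, and these two carbons share the only carbon-carbon double bond of that ring.

B: What stands next to those two carbons in the ring?

A: C9 is joined to the methylene carbon C8, and C5 to the methylene carbon C2. C8 is bonded to the carbonyl carbon C7, C2 to the ring oxygen O4, and O4 closes the ring back to C7.

B: So the ring is a cyclic ester with six ring atoms?

A: Yes: C7, C8, C9, C5, C2 and O4, counted round as drawn. The carbonyl oxygen stands on C7, outside the ring.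

B: Which bonds must go for carbon dioxide to appear on the right?

A: Two ring bonds break, C8-C7 and C2-O4. Each of them ties the ester unit to a methylene carbon. C7 and O4 then stand apart from the four carbons, with the carbonyl oxygen still on C7.

B: What becomes of the bond between those two atoms?

A: O4-C7 rises to a double bond, and C7 ends up with two double bonds to oxygen.

B: And the four carbons that remain?

A: They form an open chain, joined in a line as C8, C9, C5, C2. C8-C9 rises to a double bond, C5-C2 rises to a double bond, and C9-C5 drops to a single bond.

B: So the diene `[CH2:8]=[C:9]([C:5](=[CH2:2])C(F)(F)F)c1ccccc1` has methylene ends at C8 and C2, with the phenyl group on C9 and the trifluoromethyl group on C5?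

A: Yes, and neither group takes part in any bond change. The ring is gone on the right.

B: Each number in a solvent rests on single points at the gas-phase geometries, in electronic energy at B3LYP-D3(BJ)/def2-SVP, and is set against the gas phase; the barrier is counted from the minimum at the reactant end of the path; up to 0.5 kcal/mol counts as about the same.

A: The calculation gives a barrier of 37.4 kcal/mol in the gas phase for this step.

B: In the conductor-like model acetonitrile lowers the barrier by 1.1 kcal/mol and toluene lowers it by 0.5 kcal/mol: the second counts as about the same as in the gas phase.

A: In SMD acetonitrile lowers the barrier by 0.3 kcal/mol and toluene raises it by 0.1 kcal/mol: both count as about the same as in the gas phase.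

B: For acetonitrile SMD leaves the barrier 0.8 kcal/mol above the conductor-like model's, the larger of the two gaps between the models.

A: Charges are IAO charges.

B: The labelled atoms are C2, O4, C5, C7, C8 and C9, the atoms of the drawn ring: C8-C7 and C2-O4 break, C8-C9, C5-C2 and O4-C7 rise to double bonds, and C9-C5 drops to a single bond.

A: Signs aside, the labelled atoms bear 0.23 e more charge at the transition state than at the reactant end of the path.

B: Take 100 steps computed alike whose labelled atoms bear over 0.10 e more charge, signs aside, at the transition state: acetonitrile in the conductor-like model lowers the barrier in 62 of them, leaves it about the same in 21 and raises it in 17; this step is among the 62 with the lower barrier; in SMD acetonitrile leaves this step's barrier about the same.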